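Two bonds have to be made when `COC[N:8]=[N+:5]=[N-:6]` meets `FC(F)(F)OC[C:2]#[CH:7]`, and as drawn none has to be broken outright. The new bonds join the two outer nitrogens of the chain, N8 and N6, to the two carbons of the triple bond, C2 and C7. The reactants are plainly unsymmetrical at both ends. N8 carries the methoxymethyl group, while N6 carries no substituent and N5 stands between them with the formal positive charge. C7 carries a hydrogen, and C2 carries a methylene linked through oxygen to a trifluoromethyl group.

The open matter is therefore the pairing, and two pairings can be drawn. The substituted carbon at terminal nitrogen path makes N8-C7 and N6-C2: `COC[N:8]=[N+:5]=[N-:6].FC(F)(F)OC[C:2]#[CH:7]>>COC[n:8]1[n:5][n:6][c:2](COC(F)(F)F)[cH:7]1`. The substituted carbon at substituted nitrogen path makes N8-C2 and N6-C7: `COC[N:8]=[N+:5]=[N-:6].FC(F)(F)OC[C:2]#[CH:7]>>COC[n:8]1[n:5][n:6][cH:7][c:2]1COC(F)(F)F`. The products, `COCn1cc(COC(F)(F)F)nn1` and `COCn1nncc1COC(F)(F)F`, are isomers. Each is a five-membered ring of three nitrogens and two carbons. In one, the two substituents stand on ring atoms that are separated from each other; in the other, they stand on neighbouring ring atoms. The calculation treats each path as one reaction step.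

Three questions follow from this fork. How far have the new bonds come at each transition state, and does one of the pair run ahead of its partner? How high is the barrier on each path? And what, if anything, distinguishes the two transition states from each other?

Progress along a bond needs a measure, and this discussion uses bond orders: by bond order is meant the Wiberg bond order in the IAO basis, by charge the IAO charge, at B3LYP-D3(BJ)/def2-SVP. Take the substituted carbon at terminal nitrogen path, where the pairs are N8 with C7 and N6 with C2. Here N8-C7 stands at 23% of its change in bond order at the transition state of the substituted carbon at terminal nitrogen path, and N6-C2 stands at 20% of its change in bond order. Does either new bond run ahead? The optimised structure answers directly: N8-C7 and N6-C2 are about equally far along at the transition state of the substituted carbon at terminal nitrogen path.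

The rival pairing can be examined in the same way, with N8 now facing C2 and N6 facing C7. In this case N8-C2 stands at 22% of its change in bond order at the transition state of the substituted carbon at substituted nitrogen path, and N6-C7 stands at 24% of its change in bond order. For the balance between the pair, at the transition state of the substituted carbon at substituted nitrogen path, N6-C7 and N8-C2 are about equally far along. As for the position of these saddle points along their paths, the transition state is early in both paths.

The discussion can now turn to heights. Unless the sentence names something else, read every energy as electronic energy at ωB97M-V/def2-TZVP on geometries from B3LYP-D3(BJ)/def2-SVP in the gas phase and every barrier as measured from the separated molecules. For the two paths, the barrier in electronic energy above the separated molecules at ωB97M-V/def2-TZVP//B3LYP-D3(BJ)/def2-SVP in the gas phase on the substituted carbon at terminal nitrogen path, 16.6 kcal/mol, and that on the substituted carbon at substituted nitrogen path, 16.7 kcal/mol, are about the same. Stated as a gap, the barrier in electronic energy above the separated molecules at ωB97M-V/def2-TZVP//B3LYP-D3(BJ)/def2-SVP in the gas phase of the substituted carbon at substituted nitrogen path and that of the substituted carbon at terminal nitrogen path lie 0.1 kcal/mol apart, which counts as about the same. On the question of a verdict, the substituted carbon at terminal nitrogen path and the substituted carbon at substituted nitrogen path lie too close to name a winner.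

The two ring products come next. For these, the reaction energy in electronic energy between the separate, relaxed molecules of the two sides at ωB97M-V/def2-TZVP//B3LYP-D3(BJ)/def2-SVP in the gas phase on the substituted carbon at terminal nitrogen path, -77.1 kcal/mol, and that on the substituted carbon at substituted nitrogen path, -77.4 kcal/mol, are about the same.

What remains is the distribution of charge over the reacting atoms at the two saddle points. The substituted carbon at terminal nitrogen path has a charge of -0.21 e on N8 at the transition state of the substituted carbon at terminal nitrogen path, a charge of -0.18 e on C7 and a charge of -0.07 e on C2. The substituted carbon at substituted nitrogen path has a charge of -0.23 e on N8 at the transition state of the substituted carbon at substituted nitrogen path, a charge of -0.20 e on C7 and a charge of -0.03 e on C2. Turning to the outer nitrogen N6, the charge on N6 at the transition state of the substituted carbon at terminal nitrogen path, -0.16 e, and that at the transition state of the substituted carbon at substituted nitrogen path, -0.15 e, are about the same.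

The same two saddle points also carry a second pair of barriers, from the method that supplied the geometries, and the reader can set that pair beside the one given above: the barrier in electronic energy above the separated molecules at B3LYP-D3(BJ)/def2-SVP in the gas phase on the substituted carbon at substituted nitrogen path, 9.5 kcal/mol, is lower than that on the substituted carbon at terminal nitrogen path, 11.0 kcal/mol.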